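How high is the barrier in this step? We put the step on the board: `Cc1ccccc1NC1=CC(=O)c2cc([C:1](C)=[O:3])oc2C1=O.[RuH:6]<-1<-2<-3<-4<-5<-6([N](S(C)(=O)=O)CC[NH2:4]1)<-[cH]1[cH]2[cH]6[cH]3[cH]4[cH]15>>Cc1ccccc1NC1=CC(=O)c2cc([C@H:1](C)[OH:3])oc2C1=O.[Ru:6]<-1<-2<-3<-4<-56([N](CC[NH:4]6)S(C)(=O)=O)<-[cH]6[cH]1[cH]2[cH]5[cH]4[cH]36`. The step is the reduction of a carbonyl group by a ruthenium hydride and the amine bound beside it. We read the hydrogen H6 on Ru6, and H4 on N4, which is itself bonded to Ru6. The structures and energies stem from OrbMol v2 (a neural network potential). The ligands on Ru6 at the start include benzene and a mesylated ethylenediamine. The partner is a methyl ketone, C1 doubly bonded to O3, carried on a furan fused to a quinone that bears an arylamino group. By the drawing, C1-H6 and O3-H4 form while Ru6-H6 and N4-H4 break. The two drawn molecules lie together as a single complex at the start and at the end.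

The forecaster was given the drawing, the kind of step, the method and a note on the starting form, but no number. The forecaster took the step for a concerted outer-sphere transfer, with the hydride running ahead of the proton. It reasoned that the mesyl group and the plain benzene left H6 less hydridic, yet made the proton on N4 more acidic and stabilised the unsaturated metal product. It judged the carbonyl at C1 strongly activated by the furan and the electron-poor quinone, with O3 ready for the proton and C1 ready for the hydride. It expected a stabilising contact between the flat aromatic substituent on C1 and the benzene, and it counted the hydrogen bond from N4-H4 to O3 as already present, which pointed to a small barrier. It pictured an early to middling saddle point, with Ru6-H6 only a little stretched and C1-H6 still long. It reasoned that the unsaturated metal left behind carried a cost, partly relieved by nitrogen donation and largely offset by the activated ketone, for a slightly uphill result.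

OrbMol v2 approximates ωB97M-V/def2-TZVPD, and a small network trained at that level on similar steps corrected its electronic energies. We now set the forecast beside the calculation. The zero is the first minimum, with gas-phase electronic energy. We read off a climb of 15.0 kcal/mol to the saddle point. One arrangement and conformer of the partners was followed, and a lower one is not ruled out. The forecast of 6.5 kcal/mol for the barrier came out 8.5 kcal/mol too low. The step ends 3.4 kcal/mol above its start, and for the end minus the start the guess stood at 2.5 kcal/mol, 0.9 kcal/mol too low.

We turn to the atoms. At the transition state the hydride lies nearer to carbon than to the metal but still bridges both, and the proton is on the move. C1-H6 comes to 1.21 Å at the top of the barrier, and on C1-H6 at the transition state the forecaster offered 1.55 Å, which is 0.34 Å too long. At the top of the barrier Ru6-H6 stands at 1.98 Å, and for Ru6-H6 at the saddle point the forecast came to 1.72 Å, 0.26 Å too short. At the top of the barrier O3-H4 comes to 1.37 Å, and N4-H4 is 1.15 Å at the top of the barrier. O3-C1 measures 1.33 Å at the top of the barrier, and Ru6-N4 is 2.09 Å at the top of the barrier. The angle Ru6-H6-C1 is 146° at the top of the barrier, and the angle N4-H4-O3 is 167° at the top of the barrier. In the arrangement computed, the aromatic ring on C1 faces the ring ligand of Ru6. No bond lengths are given for the start and the end, as too few were checked. A stop on the way, at an ion pair in which only the hydride has moved, is not ruled out by this method, and it would mean a second saddle point. Our last note on the board: electronic energies hold no zero-point energy, while a hydrogen moves in this step.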